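Bonds to make in `[N-:3]=[N+:5]=[O:8].CC(C)[C:9]#[C:7]C>>CC(C)[c:9]1[n:3][n:5][o:8][c:7]1C`: O8-C7 and N3-C9. The step drawn here, read from left to right, is a 1,3-dipolar cycloaddition of nitrous oxide to an alkyne. Nitrous oxide, `[N-:3]=[N+:5]=[O:8]`, is a chain of three atoms: N3 and O8 at the ends, N5 in the middle, both bonds drawn double, a formal negative charge on N3 and a formal positive charge on N5. The alkyne `C[C:7]#[C:9]C(C)C` has its triple bond between C7 and C9. C7 bears a methyl group and is the partner of O8; C9 bears an isopropyl group and is the partner of N3. The product `C[c:7]1[o:8][n:5][n:3][c:9]1C(C)C` is a five-membered ring, in the order C9, N3, N5, O8, C7, drawn aromatic, with no formal charges. C7-C9, a triple bond in the alkyne, is a ring bond there. At the saddle point the reacting atoms form a ring of five atoms. Nothing was optimised in a solvent model: the gas-phase geometries are kept, and the energy in such a model is computed on them as they are; barriers are told in electronic energy, at B3LYP-D3(BJ)/def2-SVP; a barrier is counted from the separated molecules. From the gas phase to a conductor-like polarizable continuum model of acetonitrile this step's barrier goes from 22.7 kcal/mol to 24.4 kcal/mol: the change of medium shifts the barrier by +1.7 kcal/mol. In the class as counted, 99 steps, the same change of medium shifts the barrier by +1.7 kcal/mol in the median, and by +1.3 kcal/mol to +2.3 kcal/mol in eight of ten; this step belongs to those counted and lies within that span. With a further step of the class in view, add 1.7 kcal/mol to its barrier in the gas phase to estimate the one in the conductor-like model of acetonitrile; the margin on that is 0.6 kcal/mol (so far does the span reach from its median); the margin tells how well the one medium's barrier can stand in for the other's, nothing on the continuum model's accuracy. For the step at hand, 22.7 kcal/mol plus 1.7 kcal/mol gives 24.4 kcal/mol, the very value computed in the conductor-like model of acetonitrile, to the tenth; the barrier in the gas phase, left as it is, lies 1.7 kcal/mol from the value computed in the conductor-like model of acetonitrile.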